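Reading `c1coc([C@@H:8]2[N:5]=[CH:4][CH2:2]2)c1>>c1coc(/[CH:8]=[N:5]\[CH:4]=[CH2:2])c1` from the left, the furan ring sits on C8, which also carries one hydrogen and is bonded to N5 and to the methylene carbon C2. N5 is double-bonded to C4, and C4 carries one hydrogen and closes the ring through its single bond to C2. The reactant is thus a four-membered ring with one nitrogen in it and the furan ring hanging off it.

The step drawn here, read from left to right, is a four-electron ring opening of a 1-azetine.

Comparing the two sides, C2-C8 breaks. C2-C4 rises to a double bond, N5-C8 rises to a double bond, and C4-N5 drops to a single bond. On the right an open chain runs from C8 through N5 and C4 to C2, with the furan ring still on C8.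

One saddle point can carry several numbers, and a chemist planning a reaction needs to know which of them is on the page. How high is the climb from this ring to that chain? How far does the figure move as we go from the bare electronic energy to the other kinds of energy in common use?

For all that follows, the level is ωB97M-V/def2-TZVP//B3LYP-D3(BJ)/def2-SVP in the gas phase and the energies are given in electronic energy, unless something else is named; a barrier is counted from the reactant at its lowest located minimum. The ring opening faces a barrier of 39.3 kcal/mol in electronic energy above the reactant at its lowest located minimum at ωB97M-V/def2-TZVP//B3LYP-D3(BJ)/def2-SVP in the gas phase.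

The next term to bring in is zero-point energy. Zero-point energy is the vibrational energy that a molecule keeps even in its lowest state. With that term included, the step shows a barrier of 37.4 kcal/mol in electronic energy with zero-point energy above the reactant at its lowest located minimum at ωB97M-V/def2-TZVP//B3LYP-D3(BJ)/def2-SVP in the gas phase. Counted as a shift, going from electronic energy to electronic energy with zero-point energy at B3LYP-D3(BJ)/def2-SVP in the gas phase lowers the barrier, counted from the reactant at its lowest located minimum, by 1.9 kcal/mol.

Enthalpy comes next, and the step shows a barrier of 37.4 kcal/mol in enthalpy above the reactant at its lowest located minimum at ωB97M-V/def2-TZVP//B3LYP-D3(BJ)/def2-SVP in the gas phase. As a shift, going from electronic energy to enthalpy at B3LYP-D3(BJ)/def2-SVP in the gas phase lowers the barrier, counted from the reactant at its lowest located minimum, by 1.9 kcal/mol.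

Then comes the figure many chemists reach for when planning a reaction. The harmonic treatment gives a barrier of 37.6 kcal/mol in free energy (harmonic, 1 atm) above the reactant at its lowest located minimum at ωB97M-V/def2-TZVP//B3LYP-D3(BJ)/def2-SVP in the gas phase. As a shift, going from electronic energy to free energy (harmonic, 1 atm) at B3LYP-D3(BJ)/def2-SVP in the gas phase lowers the barrier, counted from the reactant at its lowest located minimum, by 1.7 kcal/mol. Treating the low modes after Grimme gives a barrier of 37.5 kcal/mol in free energy (low modes after Grimme, 1 atm) above the reactant at its lowest located minimum at ωB97M-V/def2-TZVP//B3LYP-D3(BJ)/def2-SVP in the gas phase.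

What does the standard state do to these two figures? With the other standard state, the harmonic treatment comes to a barrier of 37.6 kcal/mol in free energy (harmonic, 1 M) above the reactant at its lowest located minimum at ωB97M-V/def2-TZVP//B3LYP-D3(BJ)/def2-SVP in the gas phase. The treatment after Grimme at that standard state comes to a barrier of 37.5 kcal/mol in free energy (low modes after Grimme, 1 M) above the reactant at its lowest located minimum at ωB97M-V/def2-TZVP//B3LYP-D3(BJ)/def2-SVP in the gas phase.

Where does the step lead once the chain has formed?

The opening has a reaction energy in electronic energy between the minima at the two ends of the path at B3LYP-D3(BJ)/def2-SVP in the gas phase that comes to -10.5 kcal/mol.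

The opening also has a reaction energy in electronic energy between the minima at the two ends of the path at ωB97M-V/def2-TZVP//B3LYP-D3(BJ)/def2-SVP in the gas phase that comes to -3.8 kcal/mol.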